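`O=C(Oc1ccc2ccc(=O)oc2c1)c1cc[c:2]([Br:1])nc1.[Cu:4]<-1(<-[n]2c(cccc2)-c2cccc[n]21)[N:3]1C(CCC1)=O`

The organic partner is a pyridine ring with bromine Br1 bound to C2, the ring carbon beside the ring nitrogen. An ester carbon sits elsewhere on that pyridine ring, and the ester oxygen joins the benzene ring of a coumarin. This bromopyridine coumarin ester and a copper bipyridine lactam complex enter the step, and a single copper product leaves it: `O=C(Oc1ccc2ccc(=O)oc2c1)c1cc[c:2]([Br:1])nc1.[Cu:4]<-1(<-[n]2c(cccc2)-c2cccc[n]21)[N:3]1C(CCC1)=O>>[Cu:4]<-1(<-[n]2ccccc2-c2[n]1cccc2)([N:3]1C(CCC1)=O)([Br:1])[c:2]1ncc(cc1)C(=O)Oc1ccc2c(oc(=O)cc2)c1`. The step is the cleavage of an aryl-halogen bond at a neutral copper complex, an oxidative addition. In the starting complex Cu4 holds bipyridine and a deprotonated pyrrolidinone. The bipyridine is bound to the metal through both ring nitrogens, and the lactam through N3, the ring atom next to its carbonyl carbon. By the drawing, Cu4-C2 and Cu4-Br1 form while C2-Br1 breaks. Both ligands remain on Cu4 in the product. OrbMol v2 (a neural network potential) yielded both geometries and energies.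

The drawing leaves several matters open. Do the drawn partners enter as separate species or as a unit? The two molecules lie together as one complex at the start. Where does the aryl halide lie at that stage? At the start the aryl halide lies beside the complex and is not bound to Cu4, so the barrier holds its whole approach. Which spin state applies along the path? All three points were computed with paired spins, as a singlet.

How far has C2-Br1 opened by the time the metal takes hold? At the top C2-Br1 is 2.24 Å; it is 1.90 Å at the outset and 2.97 Å at the finish. Does Cu4 already hold the carbon and the bromine at the top? Cu4-C2 is 2.02 Å at the top and 1.88 Å at the finish. Cu4-Br1 runs from 2.39 Å at the top to 2.32 Å at the finish. What angle do the carbon and the bromine make at the metal? At the top the angle C2-Cu4-Br1 is 60°, at the finish 89°. How does the lactam nitrogen stand towards the new carbon ligand? The angle N3-Cu4-C2 moves from 90° at the top to 78° at the finish. Cu4-N3 is 1.95 Å at the top and 1.89 Å at the finish.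

What does the step cost? OrbMol v2 was fitted to ωB97M-V/def2-TZVPD, and a small network taught at this level on like steps corrected its electronic energies. Zero-point energy is left out of the electronic energies. The zero is the starting form, with gas-phase electronic energy, unless noted. The passage from the outset to the top carries a 25.7 kcal/mol barrier in electronic energy. Just one starting arrangement and conformer of the partners was followed. The second minimum sits 17.7 kcal/mol above the first in electronic energy. The finish carries a barrier of 8.0 kcal/mol in electronic energy for the way back. The thermal terms were taken from the potential without the correction. The same top then carries a barrier that comes to 23.3 kcal/mol in free energy (298 K, one atmosphere, Grimme's treatment of low modes). The free energy of the step at 298 K comes to 14.3 kcal/mol. At the end of this step one nitrogen of the chelating ligand is held only loosely by copper.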